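Look at which groups sit on the reacting atoms in this reaction, as drawn: `Fc1ccc(/[CH:3]=[S+:7]/[O-:5])cc1.C[C:9]#[C:8]Br>>C[C:9]1=[C:8](Br)[C@H:3](c2ccc(F)cc2)[S:7][O:5]1`. On the left you have two partners. In the sulfur-bearing partner, C3 carries one hydrogen and a para-fluorophenyl group, and a double bond joins it to S7. S7 bears a formal plus charge, and a single bond joins it to O5, which bears a formal minus charge. So C3, S7 and O5 stand in a chain of three atoms, with carbon at one end and oxygen at the other. What about the second partner? It is an alkyne: a triple bond joins C8 and C9, C8 carries a bromine atom and C9 carries a methyl group. Each end of that triple bond thus has one substituent and no hydrogen.

Now read the right-hand side. What has become of the chain and the alkyne? The product is a ring of five atoms, and going round it you meet C3, S7, O5, C9 and C8. Each end of the chain has taken one end of the triple bond, so two bonds form: C3-C8 and O5-C9. Which end goes where? The bromine-bearing C8 is now joined to C3, and the methyl-bearing C9 is now joined to O5. C3-S7 drops to a single bond, and C8 and C9 are now joined by a double bond that still carries the bromine atom and the methyl group. S7 and O5 bear no formal charge in the ring. The para-fluorophenyl group stays on C3, which now has four different substituents: hydrogen, that aryl group, S7 and C8. At the saddle point the reacting atoms form a ring of five atoms. How high is the barrier to that saddle point?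

Energies are electronic, at B3LYP-D3(BJ)/def2-SVP; the barrier is counted from the complex of the two partners; each number in a solvent rests on single points at the gas-phase geometries and is set against the gas phase; 0.5 kcal/mol or less counts as about the same. The calculation finds a barrier of 17.1 kcal/mol in the gas phase for this step. Acetonitrile raises the barrier by 1.8 kcal/mol in the conductor-like model and raises it by 0.9 kcal/mol in SMD. Toluene raises the barrier by 0.9 kcal/mol in the conductor-like model and raises it by 0.1 kcal/mol in SMD: the second counts as about the same as in the gas phase. Acetonitrile leaves the barrier 0.9 kcal/mol above where toluene leaves it, both in the conductor-like model. Charges are IAO charges. The labelled atoms are C3, S7 and O5 of the sulfur-bearing partner and C8 and C9 of the alkyne, and at them C3-C8 and O5-C9 form, C3-S7 drops to a single bond and C8-C9 goes from triple to double as drawn. The labelled atoms bear 0.27 e less charge, whatever its sign, at the transition state than at the reactant end of the path. In every 100 steps computed alike whose labelled atoms bear over 0.10 e less charge, signs aside, at the transition state, acetonitrile in the conductor-like model lowers the barrier in 31, raises it in 34 and leaves it about the same in 35: this step belongs to the 34 with the higher barrier; in SMD acetonitrile raises this step's barrier.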